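Which bonds have to be made and broken to get from the left side to the right side of this step: `N#C[C:5]#[N+:1][N-:2]c1ccccc1.N#CC[N:7]=[CH2:3]>>N#CC[N:7]1[C:5](C#N)=[N:1][N:2](c2ccccc2)[CH2:3]1`?

The step drawn here, read from left to right, is a 1,3-dipolar cycloaddition of a nitrile imine to an imine.

Two new bonds have to be made, C5-N7 and N2-C3, and each joins an atom of one molecule to an atom of the other. On the left stand two molecules. The nitrile imine `N#C[C:5]#[N+:1][N-:2]c1ccccc1` is an open chain of three reacting atoms, C5, N1 and N2. N1 carries the formal positive charge and N2 the formal negative charge. C5 bears a cyano group and N2 a phenyl group. The imine `[CH2:3]=[N:7]CC#N` offers its double bond N7-C3: C3 is a methylene end, and N7 bears a cyanomethyl group. On the right stands one molecule, `N#CC[N:7]1[CH2:3][N:2](c2ccccc2)[N:1]=[C:5]1C#N`, a neutral compound with a five-membered ring of three nitrogen atoms and two carbon atoms. The new bond C5-N7 joins the carbon of the nitrile imine to the nitrogen of the imine, and the new bond N2-C3 joins the negatively charged nitrogen of the nitrile imine to the methylene end. Nothing has to be broken outright: no pair of atoms bonded on the left is apart on the right. What is given up lies inside multiple bonds. C5-N1, drawn as a triple bond on the left, stands as a double bond on the right. N7-C3 drops to a single bond. Both formal charges are gone on the right.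

A reaction energy here is the product side's energy less the reactant side's, taken between the separate, relaxed molecules of the two sides; the level is B3LYP-D3(BJ)/def2-SVP in the gas phase, for geometries and harmonic frequencies too; the class is one in which two molecules become one; each species counts as an ideal gas at 1 atm, 298.15 K. A correction of +18.0 kcal/mol leads from this step's reaction energy of -58.6 kcal/mol in electronic energy to -40.6 kcal/mol in free energy. Two molecules end as one, so free motion has turned into vibration: the entropy term alone comes to +14.4 kcal/mol; the remaining +3.6 kcal/mol of the correction comes from zero-point energy and thermal enthalpy. Taking every class together, over 22,021 computed steps in which two molecules become one, none larger than 28 non-hydrogen atoms, +18.1 kcal/mol is the median correction, and from +16.1 kcal/mol to +19.7 kcal/mol lie four in five; a step of an unknown class can go by this: add 18.1 kcal/mol to its electronic reaction energy, give or take 2.0 kcal/mol. That margin comes from the classes counted, most of them cycloadditions, and does not hold for every class: many steps that join two molecules add only about 15 kcal/mol. In this class by itself 49 steps are counted: a median correction of +19.2 kcal/mol, with four in five from +18.1 kcal/mol to +20.5 kcal/mol; this step's own correction lies under that range. The reaction energy in free energy of a further step of this class is estimated by its electronic reaction energy plus 19.2 kcal/mol, the margin being 1.3 kcal/mol (how far that range reaches from its median); the two margins come from how far the corrections scatter; the error of the level itself is in neither. On this step, by the count of molecules alone, -58.6 kcal/mol plus 18.1 kcal/mol gives -40.5 kcal/mol, 0.1 kcal/mol from the computed -40.6 kcal/mol: inside the count's margin of 2.0 kcal/mol. With the class's median instead, -58.6 kcal/mol plus 19.2 kcal/mol makes -39.4 kcal/mol, 1.2 kcal/mol away from the computed -40.6 kcal/mol, inside the class's margin of 1.3 kcal/mol; the nearer estimate is the coarser one; a step beyond the end of the class's range that lies nearer the median can still lie inside the class's margin, which is that range's longer side.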